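Student: Here is the step: `[O-:8][c:6]1cc2c(cc1C(OC)=O)[C@@H](CCl)CN2S(=O)(=O)C.c1c([CH2:7][Br:5])ccc(F)c1>>c1cc(ccc1[CH2:7][O:8][c:6]1cc2N(C[C@H](CCl)c2cc1C(OC)=O)S(=O)(C)=O)F.[Br-:5]`. How high is its barrier, and how long are the two changing bonds at the saddle point?

Tutor: The forecaster's first thought on seeing these structures was that O8 would attack C7 from the back side and that bromide would leave from the opposite side. The forecaster reasoned that the neighbouring ester group would pull charge away from O8. It also reasoned that the sulfonamide nitrogen would give less electron density to the ring. O8 would therefore be a weaker nucleophile than in a simple phenoxide, and that should raise the barrier. On the other side, the forecaster expected the open benzylic carbon and bromide as a good leaving group to help. The forecaster judged these effects against each other and guessed a value for the barrier. It guessed a length for each changing bond as well. O8-C7 would stay well above its final length, and C7-Br5 would be stretched beyond its length in the reactant.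

Now let us read the drawn structures carefully. In the substrate, O8 sits on ring carbon C6 and bears the formal negative charge. In the fluorobenzyl bromide, C7 is joined to Br5 and to the fluorinated ring. In the products, O8-C7 is a new bond and Br5 stands alone as bromide.

As drawn, the step is a substitution of halide by an aryloxide.

Coordinates and energies were taken from a neural network potential named OrbMol v2.

The zero is the partners' complex, with gas-phase free energy (1 atm, 298 K, low modes after Grimme), if nothing else is said.

With that settled, we can take your first question. The calculation arrives at a barrier that comes to 15.5 kcal/mol. The path was followed from one starting conformer.

The blind guess of 12.0 kcal/mol for the barrier came out 3.5 kcal/mol too low.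

Before we reach your lengths, it helps to look at the electrons. Bond orders (Wiberg) and charges are those of GFN2-xTB.

Between the two partners, the substrate has given up charge at the saddle point, and the fluorobenzyl bromide has taken up charge at the transition state.

The same saddle point has a bond order of 0.32 for O8-C7 in the transition structure and a bond order of 0.43 for C7-Br5, beside a bond order of 1.34 for C6-O8.

Now for the lengths, taking the breaking bond and then the forming one. The reactant picture has C7-Br5 measuring 1.98 Å at the path's reactant end.

The saddle point has C7-Br5 at 2.56 Å in the transition state.

The forecast of 2.35 Å for C7-Br5 came out 0.21 Å too short.

For the other bond, the product picture has O8-C7 at 1.46 Å at the path's product end.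

The saddle point has O8-C7 measuring 2.00 Å at the saddle.

The forecast of 2.00 Å for O8-C7 turned out right to the printed digit. The potential was fitted to ωB97M-V with def2-TZVPD.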